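I start with what is drawn. One molecule is `COC(=O)[N-:2][N+:3](C)=[CH2:7]`. N2 carries the ester group and a formal minus charge. N3 carries a methyl group and a formal plus charge. C7 is a bare methylene end, double-bonded to N3. The other molecule is `CO[C:9]#[CH:4]`. C9 carries the methoxy group. C4 carries one hydrogen and nothing else.

So I have a chain running from N2 through N3 to C7, with a reactive atom at each end. I also have an alkyne with two different carbons. Each end of the chain needs a new partner, and the alkyne can lie either way round. That is the fork.

One way is `COC(=O)[N-:2][N+:3](C)=[CH2:7].CO[C:9]#[CH:4]>>COC(=O)[N:2]1[N:3](C)[CH2:7][CH:4]=[C:9]1OC`. Here C7-C4 forms and N2-C9 forms. The methoxy carbon ends up on nitrogen, and this is the substituted carbon at nitrogen path.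

The other way is `COC(=O)[N-:2][N+:3](C)=[CH2:7].CO[C:9]#[CH:4]>>COC(=O)[N:2]1[N:3](C)[CH2:7][C:9](OC)=[CH:4]1`. Here C7-C9 forms and N2-C4 forms. The methoxy carbon ends up on carbon, and this is the substituted carbon at carbon path.

Either product is a five-membered ring as drawn. On both paths C7-N3 drops to a single bond and C4-C9 drops from a triple to a double bond. The bonds are settled, so now I ask what the structures alone would suggest.

The forecaster reasoned that C7 would be the electrophilic end of the chain and N2 the nucleophilic end. It reasoned that the methoxy group would push electron density onto C4. The forecaster thought that C4 should then be the nucleophilic carbon and that C9 should be the electrophilic one. It argued that C4 meeting C7 would be the best match of polarity. The forecaster judged that the rival path would set like against like in both new bonds. The forecaster expected that the substituted carbon at nitrogen path would have the lower barrier. The forecaster guessed a size for the gap as well.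

Energies are given in electronic energy at ωB97M-V/def2-TZVP//B3LYP-D3(BJ)/def2-SVP in the gas phase and a barrier is counted from the separated molecules, unless something else is named.

On the ordering of the two paths, the blind forecast that the substituted carbon at nitrogen path would have the lower barrier holds: the barrier in electronic energy above the separated molecules at ωB97M-V/def2-TZVP//B3LYP-D3(BJ)/def2-SVP in the gas phase on the substituted carbon at carbon path, 8.7 kcal/mol, is higher than that on the substituted carbon at nitrogen path, 5.6 kcal/mol.

The blind forecast of 4.0 kcal/mol for the gap by which the substituted carbon at nitrogen path would lie below the other, both barriers taken in electronic energy above the separated molecules at ωB97M-V/def2-TZVP//B3LYP-D3(BJ)/def2-SVP in the gas phase, came out 0.9 kcal/mol too large, which counts as a hit.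

I want the gap stated plainly. In the calculation, the barrier in electronic energy above the separated molecules at ωB97M-V/def2-TZVP//B3LYP-D3(BJ)/def2-SVP in the gas phase of the substituted carbon at nitrogen path lies 3.1 kcal/mol below that of the substituted carbon at carbon path.

The substituted carbon at nitrogen path is favoured over the substituted carbon at carbon path, of the paths computed.

Next I compare the two ends of the fork, the products. The reaction energy in electronic energy between the separate, relaxed molecules of the two sides at ωB97M-V/def2-TZVP//B3LYP-D3(BJ)/def2-SVP in the gas phase on the substituted carbon at carbon path, -70.1 kcal/mol, and that on the substituted carbon at nitrogen path, -69.9 kcal/mol, are about the same.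

Now I go to the saddle points and take them one at a time. By bond order is meant the Wiberg bond order in the IAO basis, at B3LYP-D3(BJ)/def2-SVP.

One saddle point shows lengths of 2.15 Å for C7-C4 and 2.63 Å for N2-C9 at the transition state of the substituted carbon at nitrogen path. Its two new bonds differ in progress: at the transition state of the substituted carbon at nitrogen path, C7-C4 is further along than N2-C9.

The rival saddle point shows lengths of 2.17 Å for C7-C9 and 2.45 Å for N2-C4 at the transition state of the substituted carbon at carbon path.

How far has each path come at its saddle point? The mean share of their change in bond order that the two forming bonds have made at the transition state of the substituted carbon at carbon path, 25%, and that at the transition state of the substituted carbon at nitrogen path, 23%, are about the same.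

I place both on the reaction path: the transition state is early in both paths.

How evenly do the two new bonds move on each path? The synchronicity at the transition state of the substituted carbon at nitrogen path, 0.56, is smaller than that at the transition state of the substituted carbon at carbon path, 0.77.

One more look at the barriers remains, this time at the level used for the geometries. The barrier in electronic energy above the separated molecules at B3LYP-D3(BJ)/def2-SVP in the gas phase on the substituted carbon at carbon path, 4.8 kcal/mol, is higher than that on the substituted carbon at nitrogen path, 0.1 kcal/mol.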